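In `[CH3:4][OH:9].C/[N:5]=[CH:7]/CC1CCC1>>[CH2:4]=[O:9].C[NH:5][CH2:7]CC1CCC1`, the groups on and next to the reacting atoms can be read off the drawing. The alcohol is methanol: C4 carries three hydrogens, H4 among them, and the oxygen O9, and O9 carries H9 and nothing else. The imine has a methyl group on N5; C7 carries one hydrogen and a methylene group, and that methylene links C7 to a four-membered carbon ring, a cyclobutane. The methyl group and the methylene group are drawn on opposite sides of the C7-N5 double bond. Neither molecule bears a formal charge, and no formal charge appears on the right-hand side. The step drawn here, read from left to right, is an uncatalysed transfer of two hydrogens from an alcohol to an imine. The two hydrogens in question are named after the atoms they start on. H4 passes from carbon to carbon: H4-C4 breaks and H4-C7 forms. H9 passes from oxygen to nitrogen: O9-H9 breaks and H9-N5 forms. Between these changes, C4-O9 rises to a double bond and C7-N5 drops to a single bond. One product is formaldehyde, `[CH2:4]=[O:9]`, in which C4 keeps its two remaining hydrogens and O9 bears no hydrogen. The other is the secondary amine `C[NH:5][CH2:7]CC1CCC1`: N5 now bears the former H9 beside its methyl group, and C7 bears the former H4 beside its original hydrogen and the methylene group. The cyclobutane ring and the methyl group on N5 stand outside the bonds that change. Barriers from the separated molecules, in electronic energy, in the gas phase, on geometries optimised at B3LYP-D3(BJ)/def2-SVP. +5.7 kcal/mol: by so much this step's barrier moves from B3LYP-D3(BJ)/def2-SVP, 18.9 kcal/mol, to B3LYP-D3(BJ)/def2-TZVP, 24.6 kcal/mol. For that change the class's median is +5.8 kcal/mol over 92 steps computed alike; eight of ten lie between +5.0 kcal/mol and +6.7 kcal/mol; this step lies inside that span. The barrier at B3LYP-D3(BJ)/def2-SVP with the class's median added came within 0.9 kcal/mol of the barrier at B3LYP-D3(BJ)/def2-TZVP in eight of ten or more of these steps: allow for as much on a next step of the class. This step's own sum, 24.7 kcal/mol, misses its barrier at B3LYP-D3(BJ)/def2-TZVP by 0.1 kcal/mol: within the allowance; without the median added the miss is 5.7 kcal/mol; this step is one of the 92 steps counted.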